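`Cn1[cH:4][n:9][c:1]([CH3:8])[cH:6]1`

Question: how does the shift of H8 from the methyl carbon C8 to the ring nitrogen N9 in `[CH3:8][c:1]1[cH:6]n(C)[cH:4][n:9]1` run along its path, where does the transition state lie, and how high is the barrier?

The reactant is a five-membered ring with two nitrogen atoms. One nitrogen carries a methyl group and takes no hydrogen in this step. The other, N9, has no substituent outside the ring and sits between C4 and C1. C1 bears the methyl group whose carbon is C8, and its other ring neighbour is C6. With labels the step is `Cn1[cH:4][n:9][c:1]([CH3:8])[cH:6]1>>C[N+]1=[CH:4][NH:9][C:1](=[CH2:8])[CH-:6]1`. C8-H8 breaks and N9-H8 forms. C1-C8 rises to a double bond, so the product `[CH2:8]=[C:1]1[CH-:6][N+](C)=[CH:4][NH:9]1` has a methylene group outside the ring, and as drawn it has a positive charge on the methylated nitrogen and a negative charge on C6. C8 and N9 are both joined to C1, so the reacting atoms C8, C1, N9 and H8 make a ring of four.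

From the structures the forecaster reasoned that no second molecule can pass the hydrogen on and that H8 would have to cross within this four-membered arrangement, with poor overlap to both partners. It expected this to be costly. The forecaster judged the product to be a much less stable tautomer, so the barrier should exceed the reaction energy and come out high. On the same grounds the forecaster inferred that the transition state should come late. The forecaster thought that the bond from carbon to hydrogen would begin to stretch before the lone pair on nitrogen could reach H8, and it expected that bond to change first. It expected no intermediate and a single passage over one saddle.

Two conventions are needed for the path: energies are given in electronic energy at B3LYP-D3(BJ)/def2-SVP in the gas phase, unless something else is named, and a barrier is counted from the minimum at the reactant end of the path, and bond orders are Wiberg bond orders in the IAO basis.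

Near the start of the stretch, look at how H8 stands between C8 and N9: at 8% of the stretch of the path in which the bonds change the electronic energy at B3LYP-D3(BJ)/def2-SVP in the gas phase is 29.8 kcal/mol above the minimum at the reactant end of the path, with N9-H8 at 1.73 Å (bond order 0.07), C8-H8 at 1.20 Å (0.87).

The next thing to look for is the top of the profile. The calculation gives a barrier of 80.7 kcal/mol in electronic energy above the minimum at the reactant end of the path at B3LYP-D3(BJ)/def2-SVP in the gas phase, and beside it a barrier of 81.8 kcal/mol in electronic energy above the minimum at the reactant end of the path at ωB97M-V/def2-TZVP//B3LYP-D3(BJ)/def2-SVP in the gas phase. On the height: the blind forecast of 66.0 kcal/mol for the barrier in electronic energy above the minimum at the reactant end of the path at B3LYP-D3(BJ)/def2-SVP in the gas phase came out 14.7 kcal/mol too low. As for its place, the transition state comes at 58% of the stretch of the path in which the bonds change. On the position: the blind forecast that the transition state would be late holds: judged by how far the bond changes have come, the transition state is late.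

How do the two bonds to H8 share the transfer? According to the calculation C8-H8 is half changed at 46% of the stretch of the path in which the bonds change, and N9-H8 is half changed at 49% of that stretch. On the sequence: the blind forecast that C8-H8 would change before N9-H8 along the path does not hold: along the path C8-H8 and N9-H8 change together.

Beyond the top, look again at the two distances to H8: at 75% of the stretch of the path in which the bonds change the electronic energy at B3LYP-D3(BJ)/def2-SVP in the gas phase is 76.9 kcal/mol above the minimum at the reactant end of the path, with N9-H8 at 1.06 Å (bond order 0.74), C8-H8 at 2.03 Å (0.12).

On the shape of the path: the blind forecast that the path would run in one stage holds: the path runs in one stage.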